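`c1ccc([C:2]#[N+:5][N-:3][C:6](c2cccnc2)=[CH2:8])cc1`

Start with the two ends of the chain and look at what hangs on them. C2 carries a phenyl ring and is joined to N5 by a triple bond. C8 is a bare methylene end, double-bonded to C6, and C6 also carries a pyridine ring and is bonded to N3. Between the two ends, N5 bears a formal plus charge and N3 a formal minus charge. Now put the two sides next to each other: `c1ccc([C:2]#[N+:5][N-:3][C:6](c2cccnc2)=[CH2:8])cc1>>c1ccc([C:2]2=[N:5][N:3]=[C:6](c3cccnc3)[CH2:8]2)cc1`. What changes? C2-C8 forms. N3-C6 rises to a double bond. C6-C8 drops to a single bond. C2-N5 is drawn triple on the left and double on the right. The formal charges are gone on the right, and the product holds a five-membered ring.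

As drawn, from left to right, this step is a 1,5-electrocyclisation of an N-vinyl nitrile imine.

So you have a step in front of you, and three open questions. How high is its barrier? From which point do you count it? And how far does that number move when you change the method and keep the geometries?

Take the height. Barriers are counted from the reactant at its lowest located minimum; unless something else is named they are given in electronic energy, in the gas phase, at ωB97M-V/def2-TZVP//B3LYP-D3(BJ)/def2-SVP. For this step the calculation finds a barrier in electronic energy above the reactant at its lowest located minimum at ωB97M-V/def2-TZVP//B3LYP-D3(BJ)/def2-SVP in the gas phase that comes to 12.8 kcal/mol.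

Now the starting point. You have met one zero already. The minimum at the reactant end of the path is a starting point of its own. Counted from there, the step shows a barrier in electronic energy above the minimum at the reactant end of the path at ωB97M-V/def2-TZVP//B3LYP-D3(BJ)/def2-SVP in the gas phase that comes to 12.8 kcal/mol.

What about the method? Hold the structures fixed and let only the energy evaluation change. With the saddle point and the minima on both sides kept as optimised at B3LYP-D3(BJ)/def2-SVP, the barrier in electronic energy above the reactant at its lowest located minimum in the gas phase comes to 16.0 kcal/mol at B3LYP-D3(BJ)/def2-SVP, 17.7 kcal/mol at M06-2X/def2-TZVP, 14.2 kcal/mol at ωB97X-D/6-311+G(d,p), 15.2 kcal/mol at ωB97X-D/def2-TZVP and 12.8 kcal/mol at ωB97M-V/def2-TZVP.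

What does each switch do, taken alone? Your reference is the level that produced the geometries. Take the three switches one at a time. To begin with, going from B3LYP-D3(BJ)/def2-SVP to M06-2X/def2-TZVP//B3LYP-D3(BJ)/def2-SVP, in electronic energy in the gas phase, raises the barrier, counted from the reactant at its lowest located minimum, by 1.7 kcal/mol. Next, going from B3LYP-D3(BJ)/def2-SVP to ωB97X-D/6-311+G(d,p)//B3LYP-D3(BJ)/def2-SVP, in electronic energy in the gas phase, lowers the barrier, counted from the reactant at its lowest located minimum, by 1.8 kcal/mol. And then, going from B3LYP-D3(BJ)/def2-SVP to ωB97X-D/def2-TZVP//B3LYP-D3(BJ)/def2-SVP, in electronic energy in the gas phase, moves the barrier, counted from the reactant at its lowest located minimum, by 0.8 kcal/mol, which counts as about the same.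

Where does the step lead? The step has a reaction energy of -41.9 kcal/mol in electronic energy between the minima at the two ends of the path at B3LYP-D3(BJ)/def2-SVP in the gas phase. It also has a reaction energy of -52.2 kcal/mol in electronic energy between the minima at the two ends of the path at ωB97M-V/def2-TZVP//B3LYP-D3(BJ)/def2-SVP in the gas phase.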